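Begin with the groups that stand on the reacting atoms in this step, as drawn: `[H]/N=[C:7](\[NH-:9])[N@@+:1](C)(N)[CH:2]=C>>[H]/N=[C:7](\[NH:9][CH:2]=C)[N:1](C)N`. Steps of two public data sets, computed anew, with the same pattern of forming, breaking and order-changing bonds between the same elements make up its class.

The reactant is a single molecule that carries two opposite formal charges. N1 is the positive end: a nitrogen with four bonds, to a methyl group, to an amino group, to C7, and to C2 of a vinyl group. C2 is the inner carbon of that vinyl group, so it bears one hydrogen and a double bond to a terminal methylene carbon. C7 bears three nitrogens: N1, N9, and an unlabelled nitrogen with one hydrogen, joined to C7 by a double bond. N9 is the negative end: a nitrogen with one hydrogen, a formal negative charge, and a single bond to C7. Both charged nitrogens hang on C7, so the line from N9 to C2 in the drawing runs over C7 and N1.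

In this step the vinyl group changes its nitrogen. The N1-C2 bond breaks and the N9-C2 bond forms. At the saddle point the reacting atoms N1, C7, N9 and C2 form a ring of four atoms. N9-C7 and N1-C7 are drawn as single bonds in both structures.

The product is neutral. N9 now bears the vinyl group beside its hydrogen, and N1, with three bonds, bears the methyl group, the amino group and C7. With its three nitrogens on C7, the product is a guanidine.

On geometries from B3LYP-D3(BJ)/def2-SVP throughout: electronic energies in the gas phase, with barriers from the minimum at the reactant end of the path. The barrier of this step: 32.5 kcal/mol at M06-2X/def2-TZVP; 31.8 kcal/mol at ωB97M-V/def2-TZVP; the move, -0.7 kcal/mol. The class's own record, 59 steps computed alike: a median move of -0.1 kcal/mol, eight of ten from -1.8 kcal/mol to +0.6 kcal/mol: this step lies inside that span. The class's median move, -0.1 kcal/mol, is small: what counts on a next step of this class computed alike is the allowance: the barrier at M06-2X/def2-TZVP with the median added came within 1.7 kcal/mol of the barrier at ωB97M-V/def2-TZVP in eight of ten or more of these steps. For this step the sum is 32.4 kcal/mol and the barrier at ωB97M-V/def2-TZVP 31.8 kcal/mol: 0.6 kcal/mol apart, within the allowance; with nothing added the two barriers lie 0.7 kcal/mol apart; this step is itself among the 59 steps counted.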